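`CC(=O)[c:2]1nc[cH:7][n:9][n:3]1.CCOC(=O)C[C:6]#[CH:4]`

Let us start with what stands on the board. The first partner is a six-membered ring holding three nitrogens. An acetyl group stands on C2, which is bonded to N3 and to an unlabelled ring nitrogen. C7 carries a hydrogen and is bonded to N9, and N9 is bonded to N3. In the second partner, C4 is the alkyne carbon that carries a hydrogen, and C6 carries the methylene group that leads on to the ethyl ester group.

We write the reaction out as `CC(=O)[c:2]1nc[cH:7][n:9][n:3]1.CCOC(=O)C[C:6]#[CH:4]>>CCOC(=O)C[c:6]1[cH:7]cn[c:2](C(C)=O)[cH:4]1.[N:9]#[N:3]`. Reading across it, C2-C4 and C7-C6 form, C2-N3 and N9-C7 break, and N3 and N9 leave the ring as dinitrogen.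

As drawn, from left to right, this step is a Diels-Alder reaction of a triazine or pyridazine with an alkyne in which dinitrogen leaves in the same kinetic step. From the saddle point the path followed at this level leads down to the aromatic ring and dinitrogen and passes the bicyclic adduct's geometry without stopping at a minimum.

How high is the climb to that saddle point? And how many different numbers can we honestly write down for one and the same saddle point, once we vary the kind of energy, the method and the medium?

We need a convention before we write anything: here the level is ωB97M-V/def2-TZVP//B3LYP-D3(BJ)/def2-SVP in the gas phase, energies are told in electronic energy and a barrier is measured from the separated molecules, save where something else is named. On that footing, the calculation arrives at a barrier of 19.7 kcal/mol at ωB97M-V/def2-TZVP//B3LYP-D3(BJ)/def2-SVP in the gas phase, in electronic energy, above the separated molecules.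

Now we walk through the kinds of energy. With zero-point energy included, we write a barrier of 20.8 kcal/mol at ωB97M-V/def2-TZVP//B3LYP-D3(BJ)/def2-SVP in the gas phase, in electronic energy with zero-point energy, above the separated molecules. For enthalpy, the entry is a barrier of 20.1 kcal/mol at ωB97M-V/def2-TZVP//B3LYP-D3(BJ)/def2-SVP in the gas phase, in enthalpy, above the separated molecules. The harmonic free energy comes to a barrier of 34.5 kcal/mol at ωB97M-V/def2-TZVP//B3LYP-D3(BJ)/def2-SVP in the gas phase, in free energy (harmonic, 1 atm), above the separated molecules. With the low modes treated after Grimme, we have a barrier of 35.3 kcal/mol at ωB97M-V/def2-TZVP//B3LYP-D3(BJ)/def2-SVP in the gas phase, in free energy (low modes after Grimme, 1 atm), above the separated molecules.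

The standard state of a free energy for dissolved species is the reference concentration at which each species is counted, just as a reference pressure serves for a gas. Changing that reference, the harmonic free energy stands at a barrier of 32.6 kcal/mol at ωB97M-V/def2-TZVP//B3LYP-D3(BJ)/def2-SVP in the gas phase, in free energy (harmonic, 1 M), above the separated molecules. The low-mode free energy stands at a barrier of 33.4 kcal/mol at ωB97M-V/def2-TZVP//B3LYP-D3(BJ)/def2-SVP in the gas phase, in free energy (low modes after Grimme, 1 M), above the separated molecules.

Next we hold the geometries still and exchange the method: the barrier in electronic energy above the separated molecules in the gas phase, always with the saddle point and the minima on both sides as optimised at B3LYP-D3(BJ)/def2-SVP, comes to 14.7 kcal/mol at B3LYP-D3(BJ)/def2-SVP, 25.1 kcal/mol at B3LYP/6-31G(d), 19.2 kcal/mol at B3LYP-D3(BJ)/def2-TZVP, 17.4 kcal/mol at M06-2X/6-31G(d) and 19.7 kcal/mol at ωB97M-V/def2-TZVP. Let us pair the others off against the level of the geometry itself. Here, set against B3LYP-D3(BJ)/def2-SVP, B3LYP/6-31G(d)//B3LYP-D3(BJ)/def2-SVP raises the barrier, counted from the separated molecules, by 10.4 kcal/mol; both barriers are in electronic energy in the gas phase. Likewise, set against B3LYP-D3(BJ)/def2-SVP, B3LYP-D3(BJ)/def2-TZVP//B3LYP-D3(BJ)/def2-SVP raises the barrier, counted from the separated molecules, by 4.5 kcal/mol; both barriers are in electronic energy in the gas phase. And set against B3LYP-D3(BJ)/def2-SVP, M06-2X/6-31G(d)//B3LYP-D3(BJ)/def2-SVP raises the barrier, counted from the separated molecules, by 2.7 kcal/mol; both barriers are in electronic energy in the gas phase.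

Last come the continuum models, two for each of two solvents. For the one solvent, at B3LYP-D3(BJ)/def2-SVP, in electronic energy, a conductor-like polarizable continuum model of toluene in place of the gas phase raises the barrier, counted from the separated molecules, by 3.3 kcal/mol, and at B3LYP-D3(BJ)/def2-SVP, in electronic energy, the SMD (solvation model based on density) continuum model of toluene in place of the gas phase raises the barrier, counted from the separated molecules, by 4.8 kcal/mol. For the other, at B3LYP-D3(BJ)/def2-SVP, in electronic energy, a conductor-like polarizable continuum model of acetonitrile in place of the gas phase raises the barrier, counted from the separated molecules, by 6.0 kcal/mol, and at B3LYP-D3(BJ)/def2-SVP, in electronic energy, the SMD (solvation model based on density) continuum model of acetonitrile in place of the gas phase raises the barrier, counted from the separated molecules, by 7.1 kcal/mol.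

Where does the step lead? The step shows a -100.4 kcal/mol reaction energy at B3LYP-D3(BJ)/def2-SVP in the gas phase, in electronic energy, between the minima at the two ends of the path. It also shows a -103.7 kcal/mol reaction energy at ωB97M-V/def2-TZVP//B3LYP-D3(BJ)/def2-SVP in the gas phase, in electronic energy, between the minima at the two ends of the path.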